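`[CoH:1]<-1(<-[C-]#[O+])(<-[C-]#[O+])(<-[P:3](C)(C)C)<-[CH2:4]=[CH:2]1Cn1c(cc([nH]c1=O)Nc1cc(c(C)cc1)CC)=O`

The organic partner is an allyl group on a ring nitrogen of a uracil, held side-on by Co1 through its alkene carbons C2 and C4. The uracil ring also bears a hydrogen on its other ring nitrogen, and the carbon beside that nitrogen carries an amino link to a phenyl ring with an ethyl and a methyl group. The cobalt hydride complex and its alkyl product appear here: `[CoH:1]<-1(<-[C-]#[O+])(<-[C-]#[O+])(<-[P:3](C)(C)C)<-[CH2:4]=[CH:2]1Cn1c(cc([nH]c1=O)Nc1cc(c(C)cc1)CC)=O>>[Co:1]([C@@H:2](Cn1c([nH]c(cc1=O)Nc1ccc(c(c1)CC)C)=O)[CH3:4])(<-[C-]#[O+])(<-[P:3](C)(C)C)<-[C-]#[O+]`. The drawing shows an insertion of an alkene into a cobalt-hydrogen bond that gives the branched alkyl. In the product drawing, C2 is a stereocentre bonded to Co1 and to the methylene group leading to the uracil, and C4 has become a methyl group carrying the former H1. The ligands on Co1 at the start include trimethylphosphine and two carbon monoxide ligands. The moving atoms are H1, which leaves the metal, and C4, which receives it. C4-H1 forms, and Co1-H1 and Co1-C4 pass into an agostic contact. The uracil and its phenyl tail stand apart from this change in the drawing. Behind the energies and structures stands a neural network potential named OrbMol v2; OrbMol v2 approximates ωB97M-V/def2-TZVPD, and a small network taught at this level on like steps corrected geometries and energies alike. The drawing leaves several matters open. Where does the phosphine stand relative to H1, and does it keep that place? At the start P3 stands opposite H1 on Co1, and at the end it stands beside H1. How does the alkene lie before H1 moves? At the start the alkene lies across the line from Co1 to H1, so its turn is part of the climb. Does the product drawing show every contact of Co1? The drawing leaves it out, but at the end H1 and C4 are still held by Co1, an agostic contact. Which spin state applies? All three points were calculated as singlets. How many arrangements of the ligands enter the account? One arrangement of the ligands was computed. Do other sites of the molecule enter it? No other reactive group of the molecule was tested. The lengths and angles around H1 give the shape at the three points. Co1-H1 passes from 1.46 Å in the starting form to 1.49 Å at the top of the barrier and to 1.75 Å in the final form. At the top of the barrier C4-H1 is 1.64 Å, in the final form 1.16 Å. Co1-C4 comes to 2.11 Å at the top of the barrier, against 2.06 Å in the starting form and 2.21 Å in the final form. The former alkene carbons tell the other half: at the top of the barrier C2-C4 measures 1.41 Å; it is 1.40 Å in the starting form and 1.50 Å in the final form, and Co1-C2 passes from 2.06 Å at the top of the barrier to 1.95 Å in the final form. The angle C2-Co1-H1 measures 88° at the top of the barrier, and the angle Co1-H1-C4 measures 84° at the top of the barrier. Co1-P3 goes from 2.22 Å in the starting form to 2.17 Å at the top of the barrier and to 2.18 Å in the final form. Gas-phase electronic energy is meant, counted from the first minimum. The insertion passes over an activation barrier of 7.6 kcal/mol. The barrier comes from one initial conformer. End minus start comes to 0.7 kcal/mol, and the two count as level. Zero-point energy is not part of the electronic energies, and a hydrogen moves in this step. Just this one step of the cycle was calculated. The calculation did not choose which carbon ends on cobalt; the drawing set it.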